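`COc1ccccc1[C@:3]1(C(F)(F)F)[CH2:1][C:8](=O)[O:9]1`

How far does the barrier of this step shift when its energies come from a second kind of calculation, and what should I allow for on the next step of its class?

The bonds to name are C1-C8 and C3-O9, the two that have to break in `COc1ccccc1[C@:3]1(C(F)(F)F)[CH2:1][C:8](=O)[O:9]1>>COc1ccccc1[C:3](C(F)(F)F)=[CH2:1].O=[C:8]=[O:9]`.

The step drawn here, read from left to right, is a loss of carbon dioxide from a beta-lactone ([2+2] cycloreversion to an alkene).

Let us read the reactant, `COc1ccccc1[C@:3]1(C(F)(F)F)[CH2:1][C:8](=O)[O:9]1`, atom by atom. Its four-membered ring is made of C3, C1, C8 and O9. C3 is a stereocentre as drawn, with four different neighbours: O9, C1, a trifluoromethyl group and an aryl ring. That aryl ring is a benzene ring with a methoxy group on the carbon ortho to C3. C1 is a methylene carbon with two hydrogens, and it links C3 to C8. C8 is the carbonyl carbon of the ring: it has a double bond to an oxygen outside the ring and single bonds to C1 and O9. O9 joins C8 to C3. The two bonds that break lie on opposite sides of the ring. No bond is made between atoms that were apart: both new double bonds grow out of ring bonds already present. The trifluoromethyl group, the aryl ring and its methoxy group have no bond that changes. C1-C3 rises to a double bond in `COc1ccccc1[C:3](C(F)(F)F)=[CH2:1]`, where C3 bears the aryl ring and the trifluoromethyl group and C1 is a methylene end. O9-C8 rises to a double bond in `O=[C:8]=[O:9]`, where C8 now bears two doubly bonded oxygens.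

Barriers from the reactant at its lowest located minimum, in electronic energy, in the gas phase, on geometries optimised at B3LYP-D3(BJ)/def2-SVP. -0.1 kcal/mol: by so much this step's barrier moves from M06-2X/def2-TZVP, 44.5 kcal/mol, to ωB97M-V/def2-TZVP, 44.4 kcal/mol. Its class, 167 steps computed alike, has a median of -0.6 kcal/mol for that change, with eight of ten from -1.2 kcal/mol to 0.0 kcal/mol: this step lies inside that span. What to allow for on a next step of this class computed alike: 0.6 kcal/mol around the barrier at M06-2X/def2-TZVP with the class's median added, as in eight of ten or more of these steps. This step's own sum, 43.9 kcal/mol, misses its barrier at ωB97M-V/def2-TZVP by 0.5 kcal/mol: within the allowance; taken as it is, the barrier at M06-2X/def2-TZVP misses that at ωB97M-V/def2-TZVP by 0.1 kcal/mol; this step is itself among the 167 steps counted.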